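How do I read these two rearrangements side by side, starting from the drawings?

Start with the two molecules that go in: `O=C[C@H:10](O)[C:7]#[N:12]` for the first reaction and `N1[C@@H:3]([C:5]#[CH:2])[C@H:13]1[CH3:6]` for the second reaction. Take them one at a time and name every group before you look at anything else.

The first molecule is a small open chain built around one carbon, C10. C10 bears four different things: a hydrogen, a hydroxyl group, an aldehyde group and a cyano group. The cyano group consists of C7 and N12, joined by a triple bond, and it is attached to C10 through its carbon end, C7. There is no ring. The three hydrogens of the molecule sit on C10, on the hydroxyl oxygen and on the aldehyde carbon.

The product is `O=C[C@H:10](O)[N+:12]#[C-:7]`. Compare it with the start atom by atom. The aldehyde group, the hydroxyl group and the hydrogen on C10 are where they were. The two-atom unit of C7 and N12 is still drawn with its triple bond, yet it is now attached through its other end. C10-C7 breaks and C10-N12 forms. What is new at the end is an isocyano group: N12 stands between C10 and C7 and carries a formal positive charge, and C7 is the free end with a formal negative charge. A nitrile has become an isonitrile. Two bonds are involved, one that breaks and one that forms, and both end at C10.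

The second molecule is a ring. The nitrogen, C3 and C13 make up a three-membered ring, an aziridine, and the nitrogen bears a hydrogen. C3 carries an ethynyl group: C5 is joined by a triple bond to C2, and C2 ends in a hydrogen. C13 carries a methyl group, C6, and H6 is one of the three hydrogens on C6.

Its product, `N([CH:3]=[C:5]=[CH2:2])[CH:13]=[CH2:6]`, is an open chain. The ring is gone: C13-C3 breaks, while both carbons stay bonded to the nitrogen. H6 changes its place. C6-H6 breaks and C2-H6 forms, and the hydrogen ends up on the outer carbon of what was the alkyne. The bonds in between are redrawn. C6-C13 rises to a double bond, and a vinyl group now stands on the nitrogen. C3-C5 rises to a double bond, and the triple bond of the ethynyl group is drawn as a double bond in the product; C3, C5 and C2 are now an allene. At the end a secondary amine holds a vinyl group on one side and an allenyl group on the other. At the saddle point the reacting atoms C2, C5, C3, C13, C6 and H6 form a ring of six atoms.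

Now set the two side by side. Both are rearrangements within one molecule, and every atom that goes in is found again in the single product. Both starting molecules hold a triple bond and a nitrogen atom. Much else differs. The nitrile has two oxygen groups and an open chain, the aziridine has a ring and is free of oxygen. In the nitrile the change stays at one carbon and a two-atom unit that turns round on it. In the aziridine it runs over five carbons and one hydrogen and opens a ring. The isonitrile is drawn with formal charges, the amine with none.

Going through the bonds that change in each drawing, one or more of the bonds that form or break in the second reaction end at a hydrogen atom, in the first reaction none does; both start from one molecule and end as one.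

Each barrier is counted from the minimum at the reactant end of the path; all stand at ωB97M-V/def2-TZVP on geometries from B3LYP-D3(BJ)/def2-SVP in the gas phase. Zero-point and thermal terms come from a frequency calculation at B3LYP-D3(BJ)/def2-SVP, at 298.15 K. For the first reaction, in kcal/mol: 48.5 in electronic energy, 47.1 with zero-point energy, 47.1 as an enthalpy, 47.2 as a free energy (harmonic, 1 atm), 47.2 as a free energy (low modes after Grimme, 1 M). The second reaction's barrier in kcal/mol: electronic energy 46.7; with zero-point energy 42.9; enthalpy 42.4; free energy (harmonic, 1 atm) 43.6; free energy (low modes after Grimme, 1 M) 43.6. Moving the standard state from 1 atm to 1 M leaves both free-energy barriers as they are: in each reaction one species goes in and one saddle point comes out. Apart from the standard state, the last step moves the first reaction's barrier by 0.0 and the second's by 0.0 kcal/mol: the low modes' treatment after Grimme.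

Setting the turn of the cyano group beside the ring opening, in electronic energy the first reaction's barrier is the higher by 1.8 kcal/mol, in free energy (low modes after Grimme, 1 M) by 3.6 kcal/mol: the gap has grown by 1.8 kcal/mol. Placed among other rearrangements in which the hydrogens keep their partners, the first reaction's zero-point step, -1.4 kcal/mol, lies between the first and the last tenth of the 5,257 reactions from one molecule with no hydrogen among the atoms whose bonds form or break: median -1.9, first and last tenth -3.3 and -0.8 kcal/mol. For the move of H6 from C6 to C2, the second reaction's zero-point step, -3.8 kcal/mol, lies between the first and the last tenth of the 830 reactions from one molecule, where a hydrogen goes from carbon to carbon: median -3.7, first and last tenth -5.2 and -2.7 kcal/mol. In the calculation, adding zero-point energy moves the second reaction's barrier by -3.8 and the first reaction's by -1.4 kcal/mol: the second reaction's step is the lower by 2.4 kcal/mol. Counting bonds to hydrogen off the drawings gives three in the nitrile and seven in the aziridine, and the first reaction has three modes above 2,500 cm-1 in the reactant and three at the saddle point; the second has seven and six; in both the first count equals the number of bonds to hydrogen atoms. The bond C6-H6 breaks in the aziridine, and of the two zero-point steps the modes above 2,500 cm-1 give +0.3 in the first reaction and -4.4 kcal/mol in the second, 4.7 kcal/mol apart, the lower in the second reaction; all other modes together give -1.7 in the first and +0.6 kcal/mol in the second. With a hydrogen on the move in the ring opening and a cyano group turning round in the other case, as in 79 of 100 pairs of this kind, the reaction with a hydrogen among the atoms whose bonds form or break has the lower zero-point step. The modes above 2,500 cm-1 are the stretches of the bonds to hydrogen; in the second reaction the hydrogen whose bond breaks has no such stretch at the saddle point, and that stretch's zero-point energy comes off the barrier.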